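`CC[C:5](C(=O)OC)=[N+:1]=[N-:7].N#C[C:2](C#N)=[CH2:3]`

Bonds to account for here: C5-C3 and N7-C2 have to be made, while C5-N1 and C3-C2, both double as drawn, have to end up single, all in `CC[C:5](C(=O)OC)=[N+:1]=[N-:7].N#C[C:2](C#N)=[CH2:3]>>CC[C@@:5]1(C(=O)OC)[N:1]=[N:7][C:2](C#N)(C#N)[CH2:3]1`.

The step drawn here, read from left to right, is a 1,3-dipolar cycloaddition of a diazo compound to an alkene.

Left side first. The diazo compound `CC[C:5](=[N+:1]=[N-:7])C(=O)OC` has its three reacting atoms in a row: C5, then N1, then N7, joined by two double bonds as drawn, with a formal plus charge on N1 and a formal minus charge on N7. The alkene `[CH2:3]=[C:2](C#N)C#N` brings C2 and C3, joined by its double bond.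

Now the bond changes, one at a time. The new bond C5-C3 closes between the diazo carbon and the methylene end of the alkene. The new bond N7-C2 forms between the terminal nitrogen and the other alkene carbon. C5-N1 drops to a single bond, and C3-C2 drops to a single bond. N1-N7 is drawn double on both sides of the arrow, and the formal charges on N1 and N7 are gone from the product as drawn. Every atom on the left ends up in the one product, `CC[C@:5]1(C(=O)OC)[CH2:3][C:2](C#N)(C#N)[N:7]=[N:1]1`, whose ring runs C5, N1, N7, C2, C3 and back to C5.

Keep straight what sits at the reacting atoms. C5 bears an ethyl group and a methyl ester group, the ester attached through its carbonyl carbon, and it has no hydrogen on either side of the arrow. C2 bears two cyano groups and no hydrogen. C3 bears two hydrogens and no other group, in the reactant and in the product alike. N1 and N7 carry no substituent at all. So the alkene has both of its cyano groups on one carbon, and the new bonds pair the ends like this: the carbon with the ethyl and ester groups meets the methylene end, and the terminal nitrogen meets the carbon with the cyano groups. In the product C5 has four different neighbours and is drawn as one configuration.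

At the saddle point the reacting atoms form a ring of five atoms, and in that transition state the ester carbonyl group is s-trans to the C5-N1 bond.

A bond's progress is the share made of its change in Wiberg bond order from end to end of the path; the energies, electronic, in the gas phase, at B3LYP-D3(BJ)/def2-SVP, count from the complex of the two partners.

The barrier comes to 11.2 kcal/mol, the reaction energy to -9.9 kcal/mol.

At the saddle point C5-C3 measures 2.03 Å (bond order 0.48) and N7-C2 measures 2.51 Å (bond order 0.19).

At the saddle point the two forming bonds have come 35% of their way on the mean; its class, 657 steps computed alike, has a median of 34%, with eight of ten from 27% to 39%: this step lies inside that span.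

Halved at the median of their reaction energies, -23.3 kcal/mol, these steps show a median of 32% at the saddle points of the more downhill half and of 37% in the other half: in this class the bonds have come less far at the saddle points of the more downhill steps; this step is of the less downhill half.

The 87 classes computed alike, cut in three by their median reaction energies: in the most downhill third (-107.9 kcal/mol to -31.5 kcal/mol) the classes' saddle points lie at a median of 27%, in the middle third at 39%, in the third at the uphill end (-9.5 kcal/mol to +39.7 kcal/mol) at 51%; this step's class, at -23.3 kcal/mol, is of the middle third; for related steps textbooks know this direction, the more downhill the earlier the saddle point, as the Hammond postulate.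

Within 7 points of the median of this step's class: there lie eight of ten or more of its steps, and so much a next step of the class has to allow for; less far the more downhill that next step is. For steps of this kind the more reliable ωB97M-V/def2-TZVP puts the reaction energy about 8 kcal/mol lower than B3LYP-D3(BJ)/def2-SVP does, which would make it about -18 kcal/mol for this step. At ωB97M-V/def2-TZVP the median reaction energy for this step's class would be about -31 kcal/mol in place of -23.3 kcal/mol.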